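Which bonds between the labelled atoms have to be made, and which have to be broken, in `N#Cc1ccc([C@H:5]([F:7])[CH2:9][SiH3:8])cc1>>N#Cc1ccc([CH:5]=[CH2:9])cc1.[F:7][SiH3:8]`?

The step drawn here, read from left to right, is a four-centre beta-elimination of a 2-substituted ethylsilane.

Si8-F7 forms, and it is the one new bond between atoms that share no bond in the reactant. Si8-C9 breaks. C5-F7 breaks as well. C9-C5 is drawn single on the left and rises to a double bond on the right.

Now the molecules that carry these bonds. The reactant is a substituted benzonitrile: a benzene ring with the cyano group on one carbon and, para to it, a side chain of two carbons. C5, the chain carbon attached to the ring, carries F7 and is a stereocentre as drawn. C9 is the methylene carbon of the chain, and it carries the silyl group through Si8. Reading along the chain gives F7, C5, C9, Si8, so the fluorine and the silicon stand on neighbouring carbons, and the atoms that meet are the two ends of this stretch of four atoms.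

The right side holds two molecules. One is a styrene with the cyano group para to its vinyl group; C5 and C9 are its alkene carbons, and the stereocentre at C5 is gone. The other is fluorosilane, whose silicon, Si8, is joined to F7 and to three hydrogens.

Throughout this class one molecule becomes two; a reaction energy here is the product side's energy less the reactant side's, taken between the separate, relaxed molecules of the two sides; everything here is at B3LYP-D3(BJ)/def2-SVP in the gas phase, the geometries and harmonic frequencies too; free energies are for ideal gases at 298.15 K, each species at 1 atm. The electronic reaction energy of this step, -10.0 kcal/mol, becomes -23.1 kcal/mol in free energy: the correction amounts to -13.1 kcal/mol. One molecule ends as two, so vibration has turned into free motion: the entropy term alone comes to -11.5 kcal/mol; the remaining -1.6 kcal/mol of the correction comes from zero-point energy and thermal enthalpy. For the 8,144 computed steps of whatever class in which one molecule becomes two, the largest with 24 non-hydrogen atoms, the correction has a median of -15.1 kcal/mol, and four in five lie between -17.1 kcal/mol and -13.3 kcal/mol; for a similar step of a class not counted here: take 15.1 kcal/mol off its electronic reaction energy; margin 2.0 kcal/mol. That margin comes from the steps counted, most of which lose a small molecule, and does not hold for every class: many steps that split a molecule take off about 18 kcal/mol. Among 158 counted steps of this class the median correction is -13.3 kcal/mol; -14.4 kcal/mol to -12.7 kcal/mol holds four in five; this step's own correction lies inside that range. The class's rule gives a further step's reaction energy in free energy as its electronic reaction energy less 13.3 kcal/mol, give or take 1.1 kcal/mol, that range's farthest reach from its median; the two margins come from how far the corrections scatter; the error of the level itself is in neither. Worked on this step, the rule by the count of molecules gives -25.1 kcal/mol; computed: -23.1 kcal/mol; 2.0 kcal/mol apart, inside the count's margin of 2.0 kcal/mol. By the class's rule the estimate is -10.0 kcal/mol less 13.3 kcal/mol, or -23.3 kcal/mol: a gap of 0.2 kcal/mol to the computed -23.1 kcal/mol, inside that rule's margin of 1.1 kcal/mol; here the class's rule comes nearer.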